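`CC(C)O[C:6](=[O:5])[CH:10]=[C:2]=[O:3].C1COC([CH:7]=[O:8])O1>>CC(C)O[C:6]1=[CH:10][C:2](=[O:3])[O:8][C@@H:7](C2OCCO2)[O:5]1`

`c1ccc([C:6]([CH:10]=[C:2]=[O:3])=[O:5])cc1.C1COC([CH:7]=[O:8])O1>>c1ccc([C:6]2=[CH:10][C:2](=[O:3])[O:8][C@@H:7](C3OCCO3)[O:5]2)cc1`

One class holds both reactions shown: taken from left to right as drawn, either one is a [4+2] cycloaddition of an alpha-oxoketene with a carbonyl compound to a 1,3-dioxin-4-one.

The isopropoxy member carries an isopropoxy group on C6 where the phenyl member carries a phenyl group, and that is the single change between the two drawings. The isopropoxy group is joined to C6 through its oxygen, the phenyl group through a ring carbon. Two molecules stand on the left-hand side of each reaction. One is the ketene: C6 bears the changed group and the carbonyl oxygen O5, and it is joined through C10, a carbon with one hydrogen, to the ketene carbon C2, which ends in O3. The other, identical in both members, is an aldehyde whose carbonyl carbon C7, double-bonded to O8, hangs on a dioxolane ring.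

One molecule stands on the right-hand side, and its new ring has six members. That ring runs O5, C6, C10, C2, O8, C7 and back to O5. The right-hand side has two bonds that the left-hand side lacks: O5-C7 forms and C2-O8 forms. Nothing is cut outright, but three double bonds are gone: O5-C6 drops to a single bond, C10-C2 drops to a single bond and C7-O8 drops to a single bond. C6-C10 rises to a double bond. The changed group therefore sits directly on an atom whose bonds change, on both sides: on the carbonyl carbon of the ketene at the left, and on a ring carbon of the new C6-C10 double bond at the right, next to O5, which carries one of the new bonds.

The same structures, those optimised in the gas phase, are used in both media; neither the kind of energy nor the level changes: each number is an electronic reaction energy at B3LYP-D3(BJ)/def2-SVP; lower means more negative or less positive, and a lower member is named only where the two differ by more than 1.0 kcal/mol; right-hand side less left-hand side, taken between the separate, relaxed molecules of the two sides: that is either member's reaction energy.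

In the gas phase the reaction energy of the isopropoxy member is -26.4 kcal/mol and that of the phenyl member -38.5 kcal/mol: a difference of 12.1 kcal/mol, and the phenyl member lies lower.

The isopropoxy member's reaction energy in a conductor-like polarizable continuum model of toluene amounts to -25.5 kcal/mol, the phenyl member's to -36.8 kcal/mol: the phenyl member is lower in reaction energy by 11.3 kcal/mol.

The difference, the phenyl member's reaction energy less the isopropoxy member's, is itself a reaction energy: that of a formal exchange, the phenyl member's reaction run forwards and the isopropoxy member's run backwards.

The isopropoxy member's reaction energy shifts by +0.9 kcal/mol between the gas phase and the conductor-like model of toluene; the phenyl member's shifts by +1.7 kcal/mol; that takes the difference from -12.1 kcal/mol to -11.3 kcal/mol: a change of 0.8 kcal/mol.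

For this class the count runs over 824 pairs, which draw on 468 reactions: this change of medium shifts a reaction energy by 0.9 kcal/mol and the difference within a pair by 0.3 kcal/mol, median sizes; in eight pairs out of ten the difference changes by at most 0.6 kcal/mol; 551 pairs can be ranked in the gas phase, and in the conductor-like model of toluene the ranking is unchanged in 524, reversed in none and lost, as too close, in 27; this pair is part of that count.

Given a further pair from this class, take the difference as it stands in the gas phase and use that value in the conductor-like model of toluene: eight pairs out of ten stay within 0.6 kcal/mol; in 524 of the 551 ranked pairs the lower member stays the same; single reaction energies are shifted at least twice as much, 0.9 kcal/mol against 0.3 kcal/mol in the median; the accuracy of the continuum model is not what these counts test.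

This pair's own difference changes by 0.8 kcal/mol between the two settings, outside the rule's 0.6 kcal/mol; the ranking is the same both times: the phenyl member lies lower in the gas phase and in the conductor-like model of toluene.

How often such an estimate holds was counted on some computed cases of the class; for further cases it may hold less often.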